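`C/[N:7]=[N+:1](\C)[N-:3]C1CCC1.FC(F)(F)[C:5]#[CH:8]`

Which bonds change when this azimine adds to this alkyne, and how high is the barrier of the step? Methyl groups sit on N7 and N1, a cyclobutyl group on N3, a trifluoromethyl group on C5 and a hydrogen atom on C8 in the reaction `C/[N:7]=[N+:1](\C)[N-:3]C1CCC1.FC(F)(F)[C:5]#[CH:8]>>C[N:7]1[N:1](C)[N:3](C2CCC2)[CH:8]=[C:5]1C(F)(F)F`. As drawn, from left to right, this step is a 1,3-dipolar cycloaddition of an azimine to an alkyne.

The azimine `C/[N:7]=[N+:1](\C)[N-:3]C1CCC1` is an open chain of three nitrogen atoms, with N1 in the middle and N7 and N3 at the ends. N7 is joined to N1 by a double bond, and N3 is joined to N1 by a single bond. N1 carries the formal positive charge and N3 the formal negative charge. The alkyne `FC(F)(F)[C:5]#[CH:8]` is a terminal one: C5 and C8 share the triple bond, C5 is the carbon that carries the trifluoromethyl group, and C8 is the terminal carbon.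

The two ends of the nitrogen chain meet the two alkyne carbons, and two bonds form. N7-C5 forms at the carbon with the trifluoromethyl group, and N3-C8 forms at the carbon with the hydrogen atom. In the same step, N7-N1 drops to a single bond, and C5-C8 drops from a triple bond to a double bond. The product `C[N:7]1[N:1](C)[N:3](C2CCC2)[CH:8]=[C:5]1C(F)(F)F` has a new ring of five atoms, closed by those two bonds. Its three nitrogen atoms carry no formal charge, and the double bond of the ring stands between the carbon with the trifluoromethyl group and the carbon with the hydrogen atom.

Geometries from B3LYP-D3(BJ)/def2-SVP; on them electronic energies in the gas phase, barriers from the separated molecules. From B3LYP-D3(BJ)/def2-SVP to B3LYP-D3(BJ)/def2-TZVP this step's barrier goes from 6.1 kcal/mol to 11.0 kcal/mol: by +4.9 kcal/mol. Eight of ten of the 255 steps of its class computed alike show a move between +3.7 kcal/mol and +6.3 kcal/mol, with a median of +5.2 kcal/mol: this step lies inside that span. Add the class's median to a barrier at B3LYP-D3(BJ)/def2-SVP: in eight of ten or more of these steps the sum lay within 1.5 kcal/mol of the barrier at B3LYP-D3(BJ)/def2-TZVP; on a next step of the class allow for as much. For this step the sum is 11.3 kcal/mol and the barrier at B3LYP-D3(BJ)/def2-TZVP 11.0 kcal/mol: 0.3 kcal/mol apart, within the allowance.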